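Look at the groups around the reacting atoms in `C[C:3](=[O:8])[O:9][C@H:2](c1ccccc1F)[CH3:1]>>C[C:3]([OH:8])=[O:9].Fc1ccccc1[CH:2]=[CH2:1]`. The step drawn here, read from left to right, is an ester pyrolysis (syn elimination of an acid from a carboxylic or carbonic ester).

What is the reactant, then? It is the acetate ester of a secondary benzylic alcohol. On the acid side, C3 carries a methyl group, a double bond to O8 and a single bond to O9. O9 is the ester oxygen, the link between the acetyl part and the rest of the molecule. And what sits on C2? Four different things: O9, one hydrogen, the methyl carbon C1, and an aromatic ring with a fluorine on the ring carbon next to the one that bears C2. C2 is therefore a stereocentre, drawn with one definite configuration. C1 is a plain methyl carbon, and one of its three hydrogens is called H1 here.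

Which atoms react? The changes all lie among H1, C1, C2, O9, C3 and O8. The methyl group on C3, the aromatic ring and its fluorine stand as drawn on both sides.

Which bonds change? H1-C1 breaks and C2-O9 breaks, and H1-O8 forms. O9-C3 rises to a double bond and C3-O8 drops to a single bond, which makes acetic acid, with the former H1 on O8. C1-C2 rises to a double bond, which makes ortho-fluorostyrene, with a vinyl group on the ring and C2 no longer a stereocentre. At the saddle point the reacting atoms form a ring of six atoms.

Counted from the reactant at its lowest located minimum; in this class one molecule passes through the saddle point; all at B3LYP-D3(BJ)/def2-SVP in the gas phase, the geometries and harmonic frequencies too. Zero-point energy is what a molecule's vibrations keep at absolute zero; a barrier takes in its change from starting point to saddle point. The barrier goes from 43.7 kcal/mol in electronic energy to 39.3 kcal/mol with zero-point energy: by -4.4 kcal/mol. 208 reactions counted for the class: a median correction of -4.7 kcal/mol, four in five between -5.1 kcal/mol and -4.2 kcal/mol. Among these reactions a correction of -4.7 kcal/mol brought the electronic barrier to the one with zero-point energy, within a margin of 0.5 kcal/mol, in at least four cases in five. Here: 43.7 kcal/mol less 4.7 kcal/mol leaves 39.0 kcal/mol, against 39.3 kcal/mol computed: 0.3 kcal/mol apart, inside the margin.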